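The forecaster thought first of the diazo carbon, the end of the three-atom chain that carries the aryl ring. The reaction in front of it is `COc1ccc([CH:2]=[N+:6]=[N-:9])cc1.c1coc([C:1]#[CH:4])c1>>COc1ccc([C@H:2]2[N:6]=[N:9][CH:4]=[C:1]2c2ccco2)cc1`.

The step drawn here, read from left to right, is a 1,3-dipolar cycloaddition of a diazo compound to an alkyne.

Partner A is `COc1ccc([CH:2]=[N+:6]=[N-:9])cc1`, which bears C2, N6 and N9, and partner B is `[CH:4]#[C:1]c1ccco1`, which bears C1 and C4. In the drawing, C2 carries one hydrogen and the para-methoxyphenyl ring. N6 is the middle nitrogen with the formal plus charge, and N9 is the end nitrogen with the formal minus charge. On the other molecule, C1 carries the furan ring and C4 carries one hydrogen. Two bonds form, C2-C1 and N9-C4, and the ring that closes has five atoms: C2, N6, N9, C4 and C1. C2-N6 drops to a single bond. The triple bond C1-C4 is drawn as a double bond in the product, where the furan ring stays on C1 and the aryl ring stays on C2.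

The forecaster reasoned that C2 should be the nucleophilic end of the dipole, with the para-methoxyphenyl group raising that character. It judged N9 to be the electrophilic end. It reasoned that the furyl group would polarize the alkyne and make C1 the better acceptor. The C2-C1 bond should then be the more advanced of the two at the transition state, and the N9-C4 distance should stay noticeably longer. The forecaster expected both partners to stay nearly planar at that point, so it concluded that the transition state would be early. For the barrier, it expected a moderately slow reaction. It reasoned that both conjugated partners would give up some conjugation on the way to the transition state. It assumed that lost entropy would add to the free energy as well. The forecaster concluded with a single estimate for the free energy of activation from the preassociated complex.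

Now to the computed path. The calculation locates a saddle point with a single imaginary frequency of 434i cm-1, and the path runs in one stage.

Start with the two new bonds. The optimised structure has C2-C1 at 2.30 Å at the transition state. The forecast of 2.25 Å for C2-C1 was 0.05 Å too short, which counts as a hit. The same structure has N9-C4 at 2.23 Å. The forecast of 2.55 Å for N9-C4 was 0.32 Å too long. In the finished ring the calculation has C2-C1 at 1.51 Å at the product end of the path and N9-C4 at 1.42 Å.

Distances are one ruler, and electrons give another. For that second ruler, by bond order is meant the Wiberg bond order in the IAO basis, by charge the IAO charge, at B3LYP-D3(BJ)/def2-SVP. The saddle point carries C2-C1 with a bond order of 0.27 at the transition state and N9-C4 with a bond order of 0.29. Of the bonds already present in the partners, the structure shows C2-N6 with a bond order of 1.28, C1-C4 with a bond order of 2.46 and N6-N9 with a bond order of 2.27. Set against the whole path, C2-C1 stands at 27% of its change in bond order, and N9-C4 stands at 25% of its change in bond order. The two forming bonds have made 26% of their change in bond order on average. The structure also has a synchronicity of 0.97 at the transition state. As for the place of the saddle point on the path, the blind forecast that the transition state would be early holds: the saddle point is early.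

Electrons also pass from one molecule to the other on the way up: partner A has given up 0.12 e of charge at the transition state, and partner B has taken up 0.12 e of charge at the transition state.

That leaves the energies, the part a chemist planning a reaction looks at hardest. Here, unless something else is named, barriers are counted from the complex of the two partners and given in free energy (low modes after Grimme, 1 atm), in the gas phase, at ωB97M-V/def2-TZVP//B3LYP-D3(BJ)/def2-SVP.

Bending the two molecules into their saddle-point shapes comes at a price. Partner A carries an electronic distortion energy of partner A of 16.3 kcal/mol at B3LYP-D3(BJ)/def2-SVP in the gas phase. Partner B carries an electronic distortion energy of partner B of 10.3 kcal/mol at B3LYP-D3(BJ)/def2-SVP in the gas phase. The electronic distortion energy of partner B at B3LYP-D3(BJ)/def2-SVP in the gas phase, 10.3 kcal/mol, is smaller than that of partner A, 16.3 kcal/mol. Against these two stands an electronic interaction energy of -17.1 kcal/mol between the two distorted partners at the transition state at B3LYP-D3(BJ)/def2-SVP in the gas phase. The 16.3 kcal/mol of electronic energy to distort partner A, the 10.3 kcal/mol of electronic energy to distort partner B and the electronic interaction energy of -17.1 kcal/mol between them add up to the barrier of 9.5 kcal/mol in electronic energy above the separated molecules at B3LYP-D3(BJ)/def2-SVP in the gas phase.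

Over the whole step, from one end to the other, the calculation arrives at a reaction energy that comes to -44.0 kcal/mol between the minima at the two ends of the path, in free energy (low modes after Grimme, 1 atm) at ωB97M-V/def2-TZVP//B3LYP-D3(BJ)/def2-SVP in the gas phase.

The climb from the complex comes out as a 20.7 kcal/mol barrier above the complex of the two partners, in free energy (low modes after Grimme, 1 atm) at ωB97M-V/def2-TZVP//B3LYP-D3(BJ)/def2-SVP in the gas phase. The blind forecast of 24.0 kcal/mol for the barrier in free energy (low modes after Grimme, 1 atm) above the complex of the two partners at ωB97M-V/def2-TZVP//B3LYP-D3(BJ)/def2-SVP in the gas phase was 3.3 kcal/mol too high.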